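`O=c1o[cH:3][cH:4][cH:5][c:6]1C(F)(F)F.c1coc([C:9]#[CH:2])n1>>O=C1O[C@@H:3]2[CH:4]=[CH:5][C@@:6]1(C(F)(F)F)[CH:2]=[C:9]2c1ncco1`

`O=c1o[cH:3][cH:4][cH:5][c:6]1Cl.c1coc([C:9]#[CH:2])n1>>O=C1O[C@H:3]2[CH:4]=[CH:5][C@:6]1(Cl)[CH:2]=[C:9]2c1ncco1`

The two reactions shown share their class: either one, taken from left to right as drawn, is a Diels-Alder reaction of a 2-pyrone with an alkyne.

Both reactions have the same alkyne on the left-hand side: a terminal triple bond C2-C9, with C2 bearing hydrogen and C9 bearing an oxazole ring. Its partner in both is a six-membered ring of five carbons and one oxygen, with the carbonyl carbon between the ring oxygen and C6, and with C3 bonded to the ring oxygen at the other end of the chain C3, C4, C5, C6. The ring double bonds of this partner are drawn at C4-C3 and C6-C5. The right-hand side of each reaction is one bicyclic molecule with C3 and C6 as its bridgeheads. Two bonds form, C6-C2 and C3-C9, and none breaks. They close a new six-membered carbon ring of C2, C9, C3, C4, C5 and C6, and the carbonyl carbon and ring oxygen now form a bridge between C3 and C6. C4-C3 drops to a single bond, C6-C5 drops to a single bond, and C5-C4 rises to a double bond. C2-C9, triple on the left-hand side, is a double bond on the right-hand side. The one group that is changed stands on C6: the trifluoromethyl member has a trifluoromethyl group there, the chloro member a chlorine atom. On the left-hand side the group is on a carbon of the C6-C5 double bond, and on the right-hand side it is on the bridgehead that holds the new C6-C2 bond. On either side it stands directly on an atom whose bonds change.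

Which member has the lower, that is the more negative, reaction energy is said only for differences above 1.0 kcal/mol; one definition serves both members: right-hand side less left-hand side, taken between the separate, relaxed molecules of the two sides; the structures of reactants and products were optimised once, at B3LYP-D3(BJ)/def2-SVP, and their harmonic frequencies come from that level too; only the kind of energy changes; level and medium stay B3LYP-D3(BJ)/def2-SVP and the gas phase; in the free energies the temperature is 298.15 K and each molecule is an ideal gas at 1 atm; both reactions join two molecules into one; the entropy lost with the free motion of two molecules enters only the free energy, with a plus sign. For the reaction energy in electronic energy the calculation returns -43.9 kcal/mol for the trifluoromethyl member and -41.9 kcal/mol for the chloro member; the two differ by 2.0 kcal/mol, with the trifluoromethyl member the lower. In free energy the trifluoromethyl member shows a reaction energy of -25.8 kcal/mol, the chloro member one of -24.1 kcal/mol: the trifluoromethyl member is lower in reaction energy by 1.7 kcal/mol. On paper, the chloro member's reaction forwards and the trifluoromethyl member's backwards add up to an exchange, whose energy is the chloro member's reaction energy less the trifluoromethyl member's. From electronic energy to free energy, +18.1 kcal/mol is the shift of the trifluoromethyl member's reaction energy and +17.8 kcal/mol that of the chloro member's; the difference between the two changes by 0.3 kcal/mol, from +2.0 kcal/mol to +1.7 kcal/mol. In this class, where 533 pairs of 315 reactions are counted, a pair's difference changes by a median of 0.6 kcal/mol, against 17.9 kcal/mol for a reaction energy alone, both as sizes; in eight pairs out of ten the change is 1.9 kcal/mol or less; 414 pairs can be ranked in electronic energy, and in free energy the ranking is unchanged in 359, reversed in 2 and lost, as too close, in 53; this pair was itself counted. For a pair of the class that was not counted, the difference in free energy can be put equal to the one in electronic energy, a rule that is off by 1.9 kcal/mol or less eight times out of ten; the lower member stays the lower in 359 of 414 pairs that can be ranked; one reaction energy alone shifts by 17.9 kcal/mol in the median, at least double the 0.6 kcal/mol of a difference; whether the harmonic treatment is right in itself, these counts do not say. The rule, applied to this pair, misses by 0.3 kcal/mol, within the 1.9 kcal/mol allowed; and the trifluoromethyl member keeps the lower reaction energy from electronic energy to free energy.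

How often such an estimate holds was counted on some computed cases of the class; for further cases it may hold less often.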